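Which bonds have to be made and broken in this step, `[CH:5]#[N+:6][NH-:1].O=[N+]([O-])/[CH:3]=[CH:8]/C1CC1>>O=[N+]([O-])[C@@H:3]1[CH:5]=[N:6][NH:1][C@H:8]1C1CC1`, and what is each molecule in it?

Two bonds have to be made, C5-C3 and N1-C8, and the drawing shows no bond that comes apart entirely. The step drawn here, read from left to right, is a 1,3-dipolar cycloaddition of a nitrile imine to an alkene.

Take the left side molecule by molecule. The nitrile imine, `[CH:5]#[N+:6][NH-:1]`, is an open chain of three heavy atoms, C5, N6 and N1. Its C5-N6 link is drawn as a triple bond, a hydrogen sits on C5 and another on N1, and the formal charges are positive on N6 and negative on N1. The alkene, `O=[N+]([O-])/[CH:3]=[CH:8]/C1CC1`, has a C3-C8 double bond drawn trans. The nitro group stands on C3 and the cyclopropyl group on C8.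

The right side is a single molecule, `O=[N+]([O-])[C@@H:3]1[CH:5]=[N:6][NH:1][C@H:8]1C1CC1`. Its five-membered ring runs through C3, C5, N6, N1 and C8. The carbon end of the nitrile imine, C5, has bonded to the carbon that carries the nitro group, and the nitrogen end, N1, to the carbon that carries the cyclopropyl group. C5-N6 is now a double bond, and C3-C8 drops to a single bond. The formal charges drawn on N6 and N1 are gone, and C3 and C8 are both drawn as stereocentres.

Everything here is at B3LYP-D3(BJ)/def2-SVP in the gas phase, the geometries and harmonic frequencies too; both reaction energies are differences between the separate, relaxed molecules of the two sides, product side less reactant side; throughout this class two molecules become one; each species counts as an ideal gas at 1 atm, 298.15 K. This step's reaction energy: -60.7 kcal/mol in electronic energy, -42.6 kcal/mol in free energy; the correction is +18.1 kcal/mol. +13.8 kcal/mol is the entropy term by itself: two freely moving molecules have become one, which trades translation and rotation for vibration; beside the entropy term stands +4.3 kcal/mol of zero-point energy and thermal enthalpy. Class aside, over 22,021 computed steps in which two molecules become one, none larger than 28 non-hydrogen atoms, the median of the corrections is +18.1 kcal/mol and four in five fall between +16.1 kcal/mol and +19.7 kcal/mol; for a step whose class is not counted, that gives: electronic reaction energy plus 18.1 kcal/mol, margin 2.0 kcal/mol. That margin comes from the classes counted, most of them cycloadditions, and does not hold for every class: many steps that join two molecules add only about 15 kcal/mol. Narrowed to this class (324 counted steps) the median correction is +19.0 kcal/mol and four in five fall between +18.1 kcal/mol and +20.4 kcal/mol; this step's own correction lies at the lower end of that range. With the class known, add 19.0 kcal/mol to a further step's electronic reaction energy to get the one in free energy, with a margin of 1.4 kcal/mol, that range's farthest reach from its median; the margins told here describe the correction's spread, not the reaction energy's accuracy. On this step the rule by the count of molecules gives -42.6 kcal/mol, which is the computed value to the tenth. By the class's rule the estimate is -60.7 kcal/mol plus 19.0 kcal/mol, or -41.7 kcal/mol: a gap of 0.9 kcal/mol to the computed -42.6 kcal/mol, inside that rule's margin of 1.4 kcal/mol; here the coarser rule comes nearer.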